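`CN(C)C(=O)[C:7]1=[CH:3][C@H:2](C)[O:1][C:4](=O)[CH2:6]1`

The bonds to account for are C6-C4 and C2-O1, in the reaction as drawn: `CN(C)C(=O)[C:7]1=[CH:3][C@H:2](C)[O:1][C:4](=O)[CH2:6]1>>CN(C)C(=O)[C:7](/[CH:3]=[CH:2]\C)=[CH2:6].O=[C:4]=[O:1]`. The step drawn here, read from left to right, is a retro-hetero-Diels-Alder loss of carbon dioxide from a 3,6-dihydro-2-pyranone to a diene. The reactant, `C[C@H:2]1[CH:3]=[C:7](C(=O)N(C)C)[CH2:6][C:4](=O)[O:1]1`, is a six-membered cyclic ester with one double bond in the ring. Its ring runs C7, C3, C2, O1, C4, C6 and back to C7. C4 is the carbonyl carbon of the ester, bonded to O1 and to the methylene carbon C6. C2 carries a methyl group and one hydrogen and is the stereocentre of the reactant. C3 carries one hydrogen, and C7 carries the dimethylamide group. Two molecules stand on the product side. One is carbon dioxide, `O=[C:4]=[O:1]`, made up of C4, its carbonyl oxygen and O1. The other is the diene `[CH2:6]=[C:7](/[CH:3]=[CH:2]\C)C(=O)N(C)C`, an open chain with a methylene end at C6. C6-C4 breaks and C2-O1 breaks. No pair of atoms that stands apart in the reactant is bonded in the products. C6-C7 rises to a double bond, C3-C2 rises to a double bond and O1-C4 rises to a double bond, while C7-C3 drops to a single bond. C3-C2 is drawn cis, with C7 and the methyl group on the same side, and C2 is no longer a stereocentre. All energies are electronic energies in the gas phase; by reaction energy is meant the difference between the separate, relaxed molecules of the two sides; the geometries come from B3LYP-D3(BJ)/def2-SVP and stay the same at both levels. This step's reaction energy is 4.5 kcal/mol at B3LYP-D3(BJ)/def2-SVP and -1.6 kcal/mol at B3LYP-D3(BJ)/def2-TZVP: the reaction energy shifts by -6.1 kcal/mol; so the reaction energy changes sign with the level. In this class, with 492 steps counted, shifts run from -7.1 kcal/mol to -5.9 kcal/mol in eight cases of ten, with a median of -6.4 kcal/mol; this step is among those counted and lies inside that span. For a further step of this class, the class's rule gives its reaction energy at B3LYP-D3(BJ)/def2-TZVP as the one at B3LYP-D3(BJ)/def2-SVP less 6.4 kcal/mol, with a margin of 0.7 kcal/mol (how far the span above reaches from its median); it is the shift's spread that the margin measures: how near either level comes to the true value is another matter. For this step the rule yields 4.5 kcal/mol less 6.4 kcal/mol, that is -1.9 kcal/mol; the value computed at B3LYP-D3(BJ)/def2-TZVP is -1.6 kcal/mol; 0.3 kcal/mol apart, inside the margin. On the same geometries ωB97M-V/def2-TZVP gives this step a reaction energy of +5.0 kcal/mol. Whether the step is uphill or downhill therefore depends on the level.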